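The question: which bonds change in `COc1cc[c:7]([N:8]=[N+:2]=[N-:3])[n:1]c1>>COc1cc[c:7]2[n:8][n:2][n:3][n:1]2c1`, between which atoms, and where does the barrier of this step stand among its class?

The azide group sits on C7, a carbon of a six-membered pyridine ring, and the ring nitrogen N1 stands directly next to C7. The step drawn here, read from left to right, is an azide-tetrazole ring closure.

The reactant is a neutral molecule with two substituents on its ring. The azide group is a chain of three nitrogens, running from N8 on C7 through N2 to the chain end N3. C7-N8 is drawn as a single bond and N2-N3 as a double bond. N2 bears a formal positive charge and N3 a formal negative charge. The methoxy group stands on the ring carbon para to C7, and one ring carbon separates it from N1. The other three ring carbons bear hydrogen alone. N1 bears no substituent and is bonded to two ring carbons, C7 being one of them.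

One new bond forms in this step: N1-N3 joins the ring nitrogen to the end of the azide chain. C7-N8 gains double-bond character, and N2-N8 loses double-bond character. Nothing leaves the molecule, and the product is an isomer of the reactant.

The product carries a new five-membered tetrazole ring, fused to the six-membered ring, with C7 and N1 shared between the two. N1 now bears three ring bonds, N3 is a ring atom, and N2-N3 lies inside the new ring. The drawn product has no formal charges. The methoxy group remains on its carbon.

Barriers from the reactant at its lowest located minimum, in electronic energy, in the gas phase, on geometries optimised at B3LYP-D3(BJ)/def2-SVP. Between B3LYP/def2-SVP and B3LYP-D3(BJ)/def2-SVP this step's barrier moves by -0.7 kcal/mol: from 21.5 kcal/mol to 20.8 kcal/mol. The 355 steps of its class computed alike show -0.6 kcal/mol in the median for that change, eight of ten between -1.0 kcal/mol and -0.5 kcal/mol: this step lies inside that span. What to allow for on a next step of this class computed alike: 0.4 kcal/mol around the barrier at B3LYP/def2-SVP with the class's median added, as in eight of ten or more of these steps. Tried on this step: 20.9 kcal/mol expected, 20.8 kcal/mol found at B3LYP-D3(BJ)/def2-SVP: off by 0.1 kcal/mol, inside the allowance.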